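Step to work through: `n1nc(c2cc(cn([C:2](=[CH2:5])c3ccc(F)cc3)c-21)Cl)-c1cc(c(cc1)-n1cc(nc1)C)OC.C1[CH:3]CCCC1>>c1n(-c2c(OC)cc(-c3c4-c(n([C:2]([CH2:5][CH:3]5CCCCC5)c5ccc(F)cc5)cc(Cl)c4)nn3)cc2)cc(C)n1`.

On the left, C2 carries the fluorophenyl ring and a ring nitrogen of the fused bicycle, and it is double-bonded to C5. C5 is the methylene carbon: two hydrogens and no other substituent. C3 is the radical carbon of the cyclohexyl radical, with its two ring neighbours and one hydrogen. The change drawn is an attack of a carbon radical on the methylene carbon of a vinyl arene.

Reading the two sides against each other: C5-C3 forms, and C5-C2 becomes a single bond. No drawn bond breaks. In the product the radical centre is C2, which keeps the fluorophenyl ring and the ring nitrogen.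

Open questions for later me: how far apart are C5 and C3 at the transition state? How much has C5-C2 stretched there? How high does the barrier lie, and where does the step finish?

The geometry comes first. The transition state has C5-C3 measuring 2.38 Å at the saddle and a C5-C2 distance of 1.35 Å at the saddle. For comparison, the reactant has C5-C2 at 1.32 Å in the path's first minimum, and the product has a C5-C2 length of 1.49 Å at the product end. The new bond in the product shows C5-C3 at 1.55 Å at the product end of the path.

Now the energies: gas-phase electronic energy is meant, counted from the partners' complex. The source of geometries and energies is a neural network potential named OrbMol v2. The step has a barrier of 6.5 kcal/mol. Its overall balance is a reaction energy of -29.2 kcal/mol from start to end of the path. The barrier starts from one arrangement and conformer of the partners, and a lower one may exist. The potential approximates ωB97M-V with def2-TZVPD.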